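What happens in each of these two reactions, bond by bond, and what does the calculation give for the climb from reactant to saddle point in each?

The first reaction is drawn as `[H]/[N:1]=[C:7](\C)[NH:5][CH2:12][CH3:8]>>[CH2:8]=[CH2:12].[H]/[N:5]=[C:7](/C)[NH2:1]`, and the second reaction as `C[C:10](C)([CH:11]=O)[CH2:14][O:2]N>>C[C:10](C)=[CH2:14].N[O:2][CH:11]=O`.

The first reaction starts from an amidine. Its central carbon, C7, carries a methyl group and two nitrogens: N1, joined to C7 by a double bond and bearing one hydrogen, and N5, joined to C7 by a single bond and bearing one hydrogen and an ethyl group. In the ethyl group C12 is the methylene carbon on N5 and C8 is the methyl carbon, and H8 is one of the three hydrogens on C8. Bonds to hydrogen sit on the methyl group at C7, on both nitrogens, on C12 and on C8. H8 moves from C8 to N1: N1-H8 forms and C8-H8 breaks. C12-N5 breaks as well, and the two ethyl carbons part from N5. C12-C8 rises to a double bond, and ethene appears. Inside the amidine unit the double bond changes place: N5-C7 rises to a double bond and C7-N1 drops to a single bond. What remains is again an amidine, with C7 and its methyl group in place, two hydrogens on N1 and one on N5. The reacting atoms N1, C7, N5, C12, C8 and H8 form a ring of six atoms at the saddle point.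

The level is ωB97M-V/def2-TZVP on geometries from B3LYP-D3(BJ)/def2-SVP in the gas phase throughout; each barrier is counted from the minimum at the reactant end of the path. Zero-point and thermal terms come from a frequency calculation at B3LYP-D3(BJ)/def2-SVP, at 298.15 K. For the first reaction, in kcal/mol: 58.4 in electronic energy, 53.8 with zero-point energy, 53.6 as an enthalpy, 54.2 as a free energy (harmonic, 1 atm), 54.2 as a free energy (low modes after Grimme, 1 M).

The second reaction starts from a molecule built around C10, a carbon that carries two methyl groups, a formyl group and a methylene group. The formyl carbon is C11. The methylene carbon is C14, joined to O2, which in turn bears an amino group. One arm of the drawing is an aldehyde, and the other arm holds an oxygen-nitrogen link. Bonds to hydrogen sit on the two methyl groups, on C11, on C14 and on the amino group, and each of them stays in place from start to end. O2 changes its carbon partner: C14-O2 breaks and C11-O2 forms. C10-C11 breaks too, and the formyl group passes from C10 to O2. C10-C14 rises to a double bond. The drawing ends with an alkene, with the two methyl groups on C10 and a methylene end at C14, and with a formyl group on O2, which still bears its amino group. The reacting atoms O2, C14, C10 and C11 form a ring of four atoms at the saddle point.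

For the second reaction, in kcal/mol: 58.5 in electronic energy, 56.4 with zero-point energy, 56.2 as an enthalpy, 56.7 as a free energy (harmonic, 1 atm), 56.7 as a free energy (low modes after Grimme, 1 M).

Read side by side, the two drawings part at one point and meet at another: in the first reaction a hydrogen is among the atoms whose bonds form or break, in the second reaction none is; both start from one molecule and end as more than one; the two are paired because their electronic barriers lie within 5.0 kcal/mol, their heavy atoms within three, they share no molecule and are not of one class.

Each drawing shows one bond that forms and two that break, each ends with an alkene, and each carries no formal charge. In the first reaction the bond that forms joins nitrogen to hydrogen, and the ring of reacting atoms holds six atoms. In the second reaction the bond that forms joins oxygen to carbon, and the ring of reacting atoms holds four. The first reaction also shifts a double bond between its two nitrogens, while the carbonyl group of the second reaction stays drawn as it is.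

A move of the standard state from 1 atm to 1 M changes neither free-energy barrier: one species goes in and one saddle point comes out in each reaction. Apart from the standard state, the last step moves the first reaction's barrier by 0.0 and the second's by 0.0 kcal/mol: the low modes' treatment after Grimme.

In electronic energy the two barriers lie within 1.0 kcal/mol of each other; in free energy (low modes after Grimme, 1 M) the second reaction's is the higher by 2.5 kcal/mol. Zero-point energy changes the first reaction's barrier less the second's by -2.5, the step to enthalpy by 0.0, the step to free energy by +0.1 and the last step by 0.0 kcal/mol: -2.4 kcal/mol in all, from -0.1 kcal/mol in electronic energy to -2.5 kcal/mol in free energy (low modes after Grimme, 1 M); a plus raises the first reaction's barrier against the second's. No other step moves the gap as far as zero-point energy does; in 81 of every 100 pairs of this kind (a hydrogen at the changing bonds in one reaction alone; both from one molecule to more than one) chosen as this one is, computed alike, in which one step leads at all, the same step leads. Zero-point energy shifts the first reaction's barrier by -4.6 and the second reaction's by -2.1 kcal/mol; the lower of the two steps is the first reaction's.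

In the drawing of the amidine, C8-H8 sits on the methyl end of the ethyl group that N5 carries.

Before anything changes the first reaction has ten bonds to hydrogen as drawn, the second eleven. Above 2,500 cm-1 the first reaction has ten modes in the reactant and nine at the saddle point, the second eleven and eleven; in both the first count equals the number of bonds to hydrogen atoms; in the first reaction one bond to hydrogen breaks, C8-H8, and one such mode is missing at the saddle point; in the second reaction none breaks and none is missing. The first reaction's zero-point step has -4.2 from the modes above 2,500 cm-1 and -0.4 kcal/mol from all other modes together, the second's +0.1 and -2.2 kcal/mol: the part of the modes above 2,500 cm-1 is the lower in the first reaction. The zero-point step is the lower where a hydrogen is among the atoms whose bonds form or break, as in 82 of 100 pairs of this kind; here every pair of the kind is counted, whichever step leads, and only the two zero-point steps are compared. Stretches of bonds to hydrogen make up the modes above 2,500 cm-1; the first reaction's saddle point has one such stretch fewer than the reactant, that of the bond to hydrogen that breaks, and that stretch's zero-point energy comes off the barrier; the modes above 2,500 cm-1 put 4.3 kcal/mol between the two zero-point steps, and all other modes together close 1.8 kcal/mol of that gap again.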